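On seeing `C=CN(C)[NH:1][CH2:6][OH:8]`, the forecaster thought of a loss of water from a single carbon. C6 carries the hydrogen H6, the hydroxyl oxygen O8 and the nitrogen N1. In the drawn reaction, `C=CN(C)[NH:1][CH2:6][OH:8]>>[H]/[C-:6]=[NH+:1]/N(C)C=C.[OH2:8]`, the bond C6-H6 breaks, the bond C6-O8 breaks and the bond O8-H6 forms. Water leaves, and C6 is left with one hydrogen and with N1 as its only neighbours. The three reacting atoms form a ring of three atoms at the transition state.

The forecaster reasoned that the hydrogen would have to sit between carbon and oxygen in a tight three-centre arrangement. It reasoned that this geometry could only be reached by bending the angles at carbon and at oxygen hard. With no acid or base at hand to relay the proton, the forecaster expected a costly climb. The forecaster judged that the product would lie well above the starting material in energy. Because of that, the forecaster expected a transition state that looks like the product. The bond from carbon to hydrogen should then be stretched well beyond its normal length, and the bond from carbon to oxygen should be close to severed. The forecaster pictured the lone pair on nitrogen as already leaning toward the carbon to make up for the departing water.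

Now to what the calculation gives, starting with the geometry. At the start of the path the calculation places C6-H6 at 1.11 Å at the reactant end of the path and C6-O8 at 1.42 Å. At the saddle point it finds 1.34 Å for O8-H6 and 1.20 Å for C6-H6 and 2.12 Å for C6-O8 at the transition state. In the water that leaves, the calculation gives O8-H6 at 0.98 Å at the product end of the path. The saddle point has a single imaginary frequency of 1153i cm-1, and O8-H6 makes up 78% of the stretching of the three forming and breaking bonds in the imaginary mode.

How far have the bonds changed at that point? A word on terms: by bond order is meant the Wiberg bond order in the IAO basis, by charge the IAO charge, at B3LYP-D3(BJ)/def2-SVP. The calculation gives a C6-H6 bond order of 0.64 at the transition state and a C6-O8 bond order of 0.50. For the new bond in the water it gives an O8-H6 bond order of 0.28, and for the link to nitrogen a C6-N1 bond order of 1.46. Counted as progress, C6-O8 has made 51% of its change in bond order, while C6-H6 has made 36% of its change in bond order. Over the whole set, the three forming and breaking bonds have made 40% of their change in bond order on average. As for the course of the path, the path has a single stage.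

The charges tell where the electrons go. The calculation starts from 0.05 e on C6 at the reactant end of the path and -0.55 e on O8. At the saddle point it gives -0.16 e on C6 at the transition state and -0.72 e on O8.

Then the energies, for which a convention is needed: the level is ωB97M-V/def2-TZVP//B3LYP-D3(BJ)/def2-SVP in the gas phase and the energies are given in electronic energy, unless something else is named; a barrier is counted from the minimum at the reactant end of the path. For the climb the calculation gives a barrier of 64.9 kcal/mol in electronic energy above the minimum at the reactant end of the path at ωB97M-V/def2-TZVP//B3LYP-D3(BJ)/def2-SVP in the gas phase. For the step as a whole it gives a reaction energy of 39.6 kcal/mol in electronic energy between the minima at the two ends of the path at ωB97M-V/def2-TZVP//B3LYP-D3(BJ)/def2-SVP in the gas phase. Other functionals were tried on the same geometry: the same saddle point gives a barrier in electronic energy above the minimum at the reactant end of the path in the gas phase of 62.8 kcal/mol at B3LYP-D3(BJ)/def2-SVP, 68.3 kcal/mol at M06-2X/def2-TZVP and 64.9 kcal/mol at ωB97M-V/def2-TZVP.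

That leaves the verdicts, item by item. On the height of the climb: the blind forecast of 62.0 kcal/mol for the barrier in electronic energy above the minimum at the reactant end of the path at ωB97M-V/def2-TZVP//B3LYP-D3(BJ)/def2-SVP in the gas phase came out 2.9 kcal/mol too low. On the bond from carbon to hydrogen: the blind forecast of 1.40 Å for C6-H6 at the transition state came out 0.20 Å too long. On the bond from carbon to oxygen: the forecast of 1.95 Å for C6-O8 came out 0.17 Å too short. On the place of the saddle point along the path: the blind forecast that the transition state would be late does not hold: the transition state is central.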